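The bonds to be made in `C[C:7]#[N+:2][O-:4].COC(=O)[C:6]1=[CH:8]C(=O)C=CC1=O>>COC(=O)[C@:6]12C(=O)C=CC(=O)[C@H:8]1[O:4][N:2]=[C:7]2C` are C7-C6 and O4-C8, and no bond is drawn as broken outright. The step drawn here, read from left to right, is a 1,3-dipolar cycloaddition of a nitrile oxide to an alkene.

The nitrile oxide `C[C:7]#[N+:2][O-:4]` offers a chain of three atoms: C7, which also carries the methyl group; N2, with the formal positive charge; and O4, with the formal negative charge. C7-N2 is drawn as a triple bond here and as a double bond in the product. N2 stays bonded to O4, and the formal charges on both atoms are gone in the product. The other partner, `COC(=O)[C:6]1=[CH:8]C(=O)C=CC1=O`, is a six-membered ring with two ring carbonyl groups and a second ring double bond besides C6-C8. C6 carries the ester group and C8 a hydrogen. C6-C8 drops to a single bond. The drawing fixes the pairing: C7 has to reach the carbon with the ester group, and O4 the carbon with the hydrogen.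

In the product `COC(=O)[C@:6]12C(=O)C=CC(=O)[C@H:8]1[O:4][N:2]=[C:7]2C`, the atoms C6, C7, N2, O4 and C8 form a five-membered ring, which shares C6-C8 with the six-membered ring. C6 is now bonded to four carbon atoms, and C8 to two carbons, one oxygen and one hydrogen. The other ring double bond, the two ring carbonyl groups and the ester group are all still drawn there.

The structures leave the heights along the way open, and for these we turn to the calculation. Energies are given in electronic energy at B3LYP-D3(BJ)/def2-SVP in the gas phase, unless something else is named, and a barrier is counted from the complex of the two partners. By bond order is meant the Wiberg bond order in the IAO basis, by charge the IAO charge.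

C7 with C6 and O4 with C8 are the pairs of atoms to watch. 1% into the stretch of the path in which the bonds change, the electronic energy at B3LYP-D3(BJ)/def2-SVP in the gas phase stands at 4.9 kcal/mol above the complex of the two partners; C7-C6 is 2.68 Å long (bond order 0.04), O4-C8 is 2.47 Å long (0.08).

At the transition state the reacting atoms form a ring of five atoms, and the arrangement is s-cis: the non-reacting exocyclic carbonyl group on C6 has its oxygen on the same side of its bond to C6 as the double bond C6-C8. Where does the transition state lie? 43% of the stretch of the path in which the bonds change lies before the transition state. How high does it stand? The calculation gives a barrier of 13.6 kcal/mol at B3LYP-D3(BJ)/def2-SVP in the gas phase, in electronic energy, above the complex of the two partners. Beside it stands a barrier of 15.1 kcal/mol at ωB97M-V/def2-TZVP//B3LYP-D3(BJ)/def2-SVP in the gas phase, in electronic energy, above the complex of the two partners.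

Is this transition state early or late? Early or late is judged here by the bond orders: on average the two forming bonds have come 33% of their way at the transition state (early under 40%, late over 60%), which makes it early; the place on the way, in per cent of the stretch, is a second measure. Along the path the bonds change in one stage.

On the far side of the barrier, C7-C6 and O4-C8 are the bonds to read once more. 99% into the stretch of the path in which the bonds change, the electronic energy at B3LYP-D3(BJ)/def2-SVP in the gas phase stands at 17.3 kcal/mol below the complex of the two partners; C7-C6 is 1.59 Å long (bond order 0.89), O4-C8 is 1.52 Å long (0.87). The path goes on beyond the point at 99% of that stretch: the energy there is still 5.4 kcal/mol above the minimum at the product end of the path. For the whole step, the calculation gives a reaction energy of -22.7 kcal/mol at B3LYP-D3(BJ)/def2-SVP in the gas phase, in electronic energy, between the minima at the two ends of the path. On the same geometries the more reliable ωB97M-V/def2-TZVP gives this step a reaction energy of -32.5 kcal/mol.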